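The trifluoroacetyl member: `O=C(C(F)(F)F)[C@:8]1(C(F)(F)F)[CH2:1][C:6](=O)[O:5]1>>O=[C:6]=[CH2:1].O=C(C(F)(F)F)[C:8](C(F)(F)F)=[O:5]`. The 4-(methoxycarbonyl)phenyl member: `COC(=O)c1ccc([C@:8]2(C(F)(F)F)[CH2:1][C:6](=O)[O:5]2)cc1>>COC(=O)c1ccc([C:8](C(F)(F)F)=[O:5])cc1.O=[C:6]=[CH2:1]`. Taken from left to right as drawn, each of the two reactions is a [2+2] cycloreversion of a beta-lactone to a ketene and a carbonyl compound.

The single change between the two structures is the group on C8: a trifluoroacetyl group in the trifluoroacetyl member, a 4-(methoxycarbonyl)phenyl group in the 4-(methoxycarbonyl)phenyl member. On the left-hand side of each reaction stands one molecule, a beta-lactone with a four-membered ring. The ring atoms are C1, a methylene carbon; C6, the lactone carbonyl carbon; O5, the ring oxygen; and C8, which carries a trifluoromethyl group beside the varied group. On the right-hand side stand two molecules. One is the ketene, which holds C1 and C6 and is common to both members. The other is the carbonyl compound, which holds C8 and O5. C1-C8 breaks and O5-C6 breaks, and the ring is gone. C1-C6 rises to a double bond, and C8-O5 rises to a double bond. On each side of both reactions, the varied group stands directly on C8, an atom whose bonds change. The trifluoroacetyl group is joined to C8 through its carbonyl carbon, and that carbonyl group stands next to C8. The 4-(methoxycarbonyl)phenyl group is joined to C8 through a carbon of its benzene ring, and its ester group stands para to that carbon, on the far side of the benzene ring from C8.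

Which member has the lower, that is the more negative, reaction energy is said only for differences above 1.0 kcal/mol; neither the kind of energy nor the medium changes: each number is an electronic reaction energy in the gas phase; right-hand side less left-hand side, taken between the separate, relaxed molecules of the two sides: that is either member's reaction energy; reactants and products keep the structures optimised at B3LYP-D3(BJ)/def2-SVP, at whichever level their energy is computed. At B3LYP-D3(BJ)/def2-SVP, 37.5 kcal/mol is computed as the reaction energy of the trifluoroacetyl member, 31.3 kcal/mol as that of the 4-(methoxycarbonyl)phenyl member; the difference comes to 6.2 kcal/mol, and the lower value belongs to the 4-(methoxycarbonyl)phenyl member. The reaction energies at ωB97M-V/def2-TZVP are 37.3 kcal/mol (the trifluoroacetyl member) and 32.6 kcal/mol (the 4-(methoxycarbonyl)phenyl member): a difference of 4.7 kcal/mol, and the 4-(methoxycarbonyl)phenyl member lies lower. The difference, the 4-(methoxycarbonyl)phenyl member's reaction energy less the trifluoroacetyl member's, is what a formal exchange would cost or give: the 4-(methoxycarbonyl)phenyl member's reaction forwards together with the trifluoroacetyl member's backwards. The trifluoroacetyl member's reaction energy shifts by -0.2 kcal/mol between B3LYP-D3(BJ)/def2-SVP and ωB97M-V/def2-TZVP; the 4-(methoxycarbonyl)phenyl member's shifts by +1.3 kcal/mol; the difference was -6.2 kcal/mol and becomes -4.7 kcal/mol: a change of 1.5 kcal/mol. Within the class (170 counted pairs from 138 reactions), 0.8 kcal/mol is the median size of a difference's change, 1.0 kcal/mol that of a reaction energy's shift; in eight pairs out of ten the change is 1.4 kcal/mol or less; a lower member is named at B3LYP-D3(BJ)/def2-SVP in 136 pairs; at ωB97M-V/def2-TZVP that member stays lower in 126, gives way in none, and the call is too close in 10; this pair is one of the pairs counted for the class. If a pair is a new one of this class, carry the difference at B3LYP-D3(BJ)/def2-SVP over unchanged; eight times out of ten the difference at ωB97M-V/def2-TZVP lies within 1.4 kcal/mol of that; in 126 of the 136 ranked pairs the lower member stays the same; a difference changes by 0.8 kcal/mol in the median, a reaction energy on its own shifts by 1.0 kcal/mol: more, though not twice as much; the 1.4 kcal/mol reflects how the differences scatter, not how accurate either level is. For this pair the rule is off by 1.5 kcal/mol, a miss outside the 1.4 kcal/mol that covers eight pairs in ten; at B3LYP-D3(BJ)/def2-SVP as at ωB97M-V/def2-TZVP, the lower reaction energy belongs to the 4-(methoxycarbonyl)phenyl member.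

How often such an estimate holds was counted on some computed cases of the class; for further cases it may hold less often.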